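`O=c1o[c:8](C(F)(F)F)[cH:4][cH:1][cH:2]1.CO[C:7]#[C:9]C`

The bonds to be made are C2-C7 and C8-C9, and none has to be broken outright in the step `O=c1o[c:8](C(F)(F)F)[cH:4][cH:1][cH:2]1.CO[C:7]#[C:9]C>>CO[C:7]1=[C:9](C)[C@:8]2(C(F)(F)F)OC(=O)[C@H:2]1[CH:1]=[CH:4]2`. As drawn, from left to right, this step is a Diels-Alder reaction of a 2-pyrone with an alkyne. In the drawn structures, C8 carries the trifluoromethyl group, C7 the methoxy group and C9 the methyl group, while C2 stands next to the carbonyl carbon of the ring. Within the ring, C1-C4 rises to a double bond, and C2-C1 and C4-C8 drop to single bonds. C7-C9 enters as a triple bond and leaves as a double bond.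

How high is the saddle point between these structures? From which starting point is its height counted, and how far does the number move when the same geometries are taken to other levels of theory or placed in a continuum medium?

Unless something else is named, an energy here is an electronic energy at ωB97M-V/def2-TZVP on geometries from B3LYP-D3(BJ)/def2-SVP in the gas phase, and a barrier is counted from the separated molecules. For this step the calculation gives a barrier of 24.0 kcal/mol in electronic energy above the separated molecules at ωB97M-V/def2-TZVP//B3LYP-D3(BJ)/def2-SVP in the gas phase. The two molecules also form a complex at the reactant end of the path, and a count can begin from that minimum instead. The same saddle point then stands at a barrier of 31.1 kcal/mol in electronic energy above the complex of the two partners at ωB97M-V/def2-TZVP//B3LYP-D3(BJ)/def2-SVP in the gas phase. The distance between the two zeros can also be read at the level of the geometries. Counted from the complex of the two partners the barrier in electronic energy at B3LYP-D3(BJ)/def2-SVP in the gas phase is 10.2 kcal/mol higher than counted from the separated molecules. Keep basis-set superposition in mind: with a double-zeta basis, partners that sit close use each other's basis functions, so the complex and the saddle point both come out a few kcal/mol too low relative to the separated molecules.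

Now the level of theory, with every structure left as it is. With the saddle point and the minima on both sides kept as optimised at B3LYP-D3(BJ)/def2-SVP, the barrier in electronic energy above the separated molecules in the gas phase comes to 18.2 kcal/mol at B3LYP-D3(BJ)/def2-SVP, 22.1 kcal/mol at M06-2X/6-311+G(d,p), 22.7 kcal/mol at ωB97X-D/def2-SVP, 27.4 kcal/mol at ωB97X-D/def2-TZVP and 24.0 kcal/mol at ωB97M-V/def2-TZVP. Each entry of that series can then be set against its opening value. Set against B3LYP-D3(BJ)/def2-SVP, M06-2X/6-311+G(d,p)//B3LYP-D3(BJ)/def2-SVP raises the barrier, counted from the separated molecules, by 3.9 kcal/mol, both in electronic energy in the gas phase. In the same way, set against B3LYP-D3(BJ)/def2-SVP, ωB97X-D/def2-SVP//B3LYP-D3(BJ)/def2-SVP raises the barrier, counted from the separated molecules, by 4.5 kcal/mol, both in electronic energy in the gas phase. The last comparison of this kind has a basis of its own: set against B3LYP-D3(BJ)/def2-SVP, ωB97X-D/def2-TZVP//B3LYP-D3(BJ)/def2-SVP raises the barrier, counted from the separated molecules, by 9.2 kcal/mol, both in electronic energy in the gas phase.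

Continuum media come next, each in two models. Going from the gas phase to a conductor-like polarizable continuum model of toluene at B3LYP-D3(BJ)/def2-SVP, in electronic energy, raises the barrier, counted from the separated molecules, by 1.4 kcal/mol, and going from the gas phase to the SMD (solvation model based on density) continuum model of toluene at B3LYP-D3(BJ)/def2-SVP, in electronic energy, raises the barrier, counted from the separated molecules, by 1.9 kcal/mol. A further pair of values comes next. Going from the gas phase to a conductor-like polarizable continuum model of acetonitrile at B3LYP-D3(BJ)/def2-SVP, in electronic energy, raises the barrier, counted from the separated molecules, by 2.6 kcal/mol, and going from the gas phase to the SMD (solvation model based on density) continuum model of acetonitrile at B3LYP-D3(BJ)/def2-SVP, in electronic energy, raises the barrier, counted from the separated molecules, by 3.0 kcal/mol.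

Where does the step lead? The product `CO[C:7]1=[C:9](C)[C@@:8]2(C(F)(F)F)[CH:4]=[CH:1][C@@H:2]1C(=O)O2` keeps the ring oxygen and the carbonyl group as a bridge between C2 and C8. The calculation shows a reaction energy of -34.2 kcal/mol in electronic energy between the minima at the two ends of the path at B3LYP-D3(BJ)/def2-SVP in the gas phase. The step has a reaction energy of -40.3 kcal/mol in electronic energy between the minima at the two ends of the path at ωB97M-V/def2-TZVP//B3LYP-D3(BJ)/def2-SVP in the gas phase.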